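Student: When `[O-][N+]#CCl` meets `C=CC(=O)C1CC1`, how does the ring close, and where along the way does the energy top out?

Tutor: Let us begin at the reactant end, with the two molecules still whole. The first partner, with labels `Cl[C:2]#[N+:8][O-:9]`, is a chain of three reacting atoms. C2 carries the chlorine and is drawn with a triple bond to N8. N8 has a formal positive charge, and O9, at the end of the chain, a formal negative one. The second partner, `O=C(C1CC1)[CH:4]=[CH2:3]`, is an alkene. C3 is its methylene end. C4 is the carbon next to it and bears the carbonyl group, which in turn carries a cyclopropyl ring.

Now look at the product, `O=C(C1CC1)[C@@H:4]1[C:2](Cl)=[N:8][O:9][CH2:3]1`. Two bonds are new: C2-C4 forms and O9-C3 forms. In the drawing, C2-N8 drops to a double bond and C4-C3 drops to a single bond. The atoms C2, N8, O9, C3 and C4 end up as a ring of five, with chlorine still on C2 and the ketone side chain on C4. At the transition state the reacting atoms likewise form a ring of five atoms, and the enone is s-cis.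

That leaves open what a drawing cannot tell. Where on the path does the transition state lie? How high is it? Do the two new bonds grow side by side, or one after the other? Two conventions are needed to follow the path: energies are given in electronic energy at B3LYP-D3(BJ)/def2-SVP in the gas phase, unless something else is named, and a barrier is counted from the complex of the two partners; and bond orders are Wiberg bond orders in the IAO basis and charges are IAO charges.

We walk from the reactant side. The things to watch are the two gaps, from C2 to C4 and from O9 to C3. In the calculation, at 24% of the stretch of the path in which the bonds change the electronic energy at B3LYP-D3(BJ)/def2-SVP in the gas phase is 8.3 kcal/mol above the complex of the two partners, with C2-C4 at 2.43 Å (bond order 0.15), O9-C3 at 2.35 Å (0.17).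

How much further is the top? The answer is that the transition state lies at 33% of the stretch of the path in which the bonds change, and judged by how far the bond changes have come, the transition state is early. The height there comes out as a barrier of 8.9 kcal/mol in electronic energy above the complex of the two partners at B3LYP-D3(BJ)/def2-SVP in the gas phase. On the same geometries, a second level yields a barrier of 11.4 kcal/mol in electronic energy above the complex of the two partners at ωB97M-V/def2-TZVP//B3LYP-D3(BJ)/def2-SVP in the gas phase.

Next, your question about the two new bonds. Compare their progress at the top: at the transition state, O9-C3 and C2-C4 are about equally far along. Beyond the top we can ask where each one passes the midpoint of its change. For the carbon-carbon bond, C2-C4 reaches half of its change at 54% of the stretch of the path in which the bonds change; for the oxygen-carbon bond, O9-C3 reaches half of its change at 54% of that stretch. As for the whole course, along the path the bonds change in one stage.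

What remains is the product end. Look once more at the same two distances, now inside a ring that is closing, and at where the energy stands relative to the starting complex: at 97% of the stretch of the path in which the bonds change the electronic energy at B3LYP-D3(BJ)/def2-SVP in the gas phase is 35.8 kcal/mol below the complex of the two partners, with C2-C4 at 1.63 Å (bond order 0.91), O9-C3 at 1.58 Å (0.86).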